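What stands on and next to the reacting atoms, before anything is computed? One molecule is `[CH:7]#[N+:9][CH2-:4]`: C7 carries one hydrogen and a triple bond to N9, N9 bears the positive charge, and C4 is a methylene end with the negative charge. The other is `c1ccc(CC[C:1]#[CH:5])cc1`: C5 is the terminal alkyne carbon with its hydrogen, and C1 carries a chain of two methylene groups that ends in a phenyl ring.

Which end can meet which? Two pairings are open, and each makes two bonds. On path 1, C7-C5 forms and C4-C1 forms, which gives `[CH:7]1=[N:9][CH2:4][C:1](CCc2ccccc2)=[CH:5]1`. On path 2, C7-C1 forms and C4-C5 forms, which gives `[CH:7]1=[N:9][CH2:4][CH:5]=[C:1]1CCc1ccccc1`. Each drawn product holds a five-membered ring. The fork comes down to one question: does the chain-bearing C1 meet the methylene end C4 or the carbon C7?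

What should one expect from the structures alone? The forecaster reasoned that the alkyl chain on C1 would push electron density toward C5. It reasoned that C4 would act as the nucleophilic end and would seek out C5, though this picture of the polarity is probably mistaken: in such a nitrile ylide the nucleophilic end is usually the nitrile carbon, C7, and extra electron density would not draw a nucleophile to C5. The forecaster judged that path 1 would bring C4 past the chain on C1 and, on that picture of the polarity, would be less well matched electronically. The forecaster expected that path 2 would have the lower barrier.

Barriers are counted from the separated molecules; unless something else is named they are given in electronic energy, in the gas phase, at ωB97M-V/def2-TZVP//B3LYP-D3(BJ)/def2-SVP. For the two barriers, the blind forecast that path 2 would have the lower barrier does not hold: the barrier in electronic energy above the separated molecules at ωB97M-V/def2-TZVP//B3LYP-D3(BJ)/def2-SVP in the gas phase on path 1, 8.4 kcal/mol, and that on path 2, 8.0 kcal/mol, are about the same.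

How wide is the gap between them? The barrier in electronic energy above the separated molecules at ωB97M-V/def2-TZVP//B3LYP-D3(BJ)/def2-SVP in the gas phase of path 2 and that of path 1 lie 0.4 kcal/mol apart, which counts as about the same. Can either path be named on these numbers? Path 2 and path 1 lie too close to name a winner.

The next thing to know is what the two saddle points look like, starting with the forming bonds. Take path 1 alone: C4-C1 at the transition state of path 1, 2.46 Å, is longer than C7-C5, 2.42 Å. Path 2 has its own pair: C7-C1 at the transition state of path 2, 2.42 Å, is shorter than C4-C5, 2.47 Å.

Does a distance by itself say how far a bond has come? A sceptic would ask for bond orders as well. The bond orders are of Wiberg's kind, in the IAO basis, at B3LYP-D3(BJ)/def2-SVP. On that measure, C4-C1 and C7-C5 are about equally far along at the transition state of path 1, and C4-C5 and C7-C1 are about equally far along at the transition state of path 2.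

Where along the reaction do the saddle points stand? The transition state is early in both paths. Set beside each other, the two paths are about the same in the mean share of their change in bond order that the two forming bonds have made and the synchronicity, all at the transition state.

Could the products separate the paths? They are drawn with identical atoms and differ in where the chain sits on the ring. The reaction energy in electronic energy between the separate, relaxed molecules of the two sides at ωB97M-V/def2-TZVP//B3LYP-D3(BJ)/def2-SVP in the gas phase on path 1, -95.8 kcal/mol, and that on path 2, -95.5 kcal/mol, are about the same.

One check remains: how far does the picture of the barriers hang on the method? The barrier in electronic energy above the separated molecules at B3LYP-D3(BJ)/def2-SVP in the gas phase on path 1, 5.9 kcal/mol, and that on path 2, 5.4 kcal/mol, are about the same.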